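The bonds to be made in `N#CC[N:3]=[N+:9]=[N-:6].COC(OC)[CH:5]=[CH2:7]>>COC(OC)[C@@H:5]1[N:6]=[N:9][N:3](CC#N)[CH2:7]1` are N3-C7 and N6-C5. N3-N9 drops to a single bond, C7-C5 drops to a single bond, and N9-N6 is drawn as a double bond on each side of the arrow. No bond breaks outright.

The step drawn here, read from left to right, is a 1,3-dipolar cycloaddition of an azide to an alkene.

What is the azide here? Its three nitrogens are linked in the order N3, N9, N6. N3 carries a cyanomethyl group, a methylene carbon joined to a cyano group, and is drawn doubly bonded to N9. N9 has a formal positive charge. N6, the terminal nitrogen, has a formal negative charge and bears no substituent.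

What is the alkene? C5 is doubly bonded to C7. C7 is a methylene end with two hydrogens. C5 bears one hydrogen and a dimethoxymethyl group, a carbon that carries one hydrogen and two methoxy groups.

Which atom bonds to which? As drawn, N3, the nitrogen with the substituent, bonds to the methylene end C7. The terminal nitrogen N6 bonds to C5, the carbon with the dimethoxymethyl group. The cyano group and the two methoxy groups lie outside the reacting atoms and stand unchanged in the product.

What is new in the product? It has a five-membered ring of three nitrogens and two carbons, closed by N3-C7 and N6-C5. The ring carries the cyanomethyl group on N3 and the dimethoxymethyl group on C5, a stereocentre drawn with one defined configuration, and it holds no formal charges.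

Counted from the separated molecules; in this class two molecules meet at the saddle point; all at B3LYP-D3(BJ)/def2-SVP in the gas phase, the geometries and harmonic frequencies too. Added here is the change in zero-point energy, the energy that a molecule's vibrations keep even at absolute zero. The barrier goes from 8.8 kcal/mol in electronic energy to 10.1 kcal/mol with zero-point energy: by +1.3 kcal/mol. In the 470 reactions counted for this class the median correction is +1.1 kcal/mol, four in five from +0.9 kcal/mol to +1.4 kcal/mol. Adding 1.1 kcal/mol to the electronic barrier of each of these reactions gave the one with zero-point energy to within 0.3 kcal/mol in at least four cases in five: the margin to keep. 8.8 kcal/mol plus 1.1 kcal/mol makes 9.9 kcal/mol; computed: 10.1 kcal/mol; the gap, 0.2 kcal/mol, lies inside the margin.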